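`O=[N+]([O-])c1cccc([C:10]2=[CH:2][C@@H:6]3[CH:3]=[CH:1][C@H:9]2[CH2:11][CH2:5]3)c1`

C6 and C9 each carry one hydrogen, C5 and C11 are methylene carbons, and the sole substituent on the carbon framework, a phenyl ring with a nitro group meta to its point of attachment, stands on C10, the alkene carbon bonded to C9. The reaction as drawn is `O=[N+]([O-])c1cccc([C:10]2=[CH:2][C@@H:6]3[CH:3]=[CH:1][C@H:9]2[CH2:11][CH2:5]3)c1>>O=[N+]([O-])c1cccc(-[c:10]2[cH:2][cH:6][cH:3][cH:1][cH:9]2)c1.[CH2:11]=[CH2:5]`.

The step drawn here, read from left to right, is a retro-Diels-Alder loss of an alkene from a bicyclooctadiene to an arene.

On the left stands one molecule, a bicyclic diene with C6 and C9 as its bridgeheads, joined by three two-carbon bridges: C2-C10 and C1-C3 are drawn double, and C11-C5 is drawn single. C5 is attached to C6, and C11 is attached to C9. On the right stand two molecules, meta-nitrobiphenyl and ethene, the latter made up of C11 and C5. Two bonds break, C6-C5 and C9-C11, and each bridgehead parts from one methylene carbon. No pair of labelled atoms is bonded on the right that was not bonded on the left. C11-C5 rises to a double bond. The six carbons C10, C2, C6, C3, C1 and C9 form a six-membered ring on the left and the second benzene ring of the biphenyl on the right, where C6-C2, C6-C3, C10-C9 and C9-C1, drawn single on the left, and C2-C10 and C1-C3, drawn double on the left, stand as ring bonds of the arene. C6 and C9 each have four neighbours on the left, one hydrogen and three carbons, and three neighbours on the right.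

Each reaction energy is taken between the separate, relaxed molecules of the two sides; the comparison is of electronic energies in the gas phase; both levels are run on one set of geometries, from B3LYP-D3(BJ)/def2-SVP. At B3LYP/def2-SVP this step's reaction energy is -8.7 kcal/mol; at B3LYP-D3(BJ)/def2-SVP it is -1.4 kcal/mol: the reaction energy shifts by +7.3 kcal/mol. In this class, with 149 steps counted, the median shift is +8.0 kcal/mol and eight of ten fall between +7.2 kcal/mol and +9.4 kcal/mol; this step is among those counted and lies inside that span. Given a further step of the class, the class's rule gives that step's reaction energy at B3LYP-D3(BJ)/def2-SVP as the one at B3LYP/def2-SVP plus 8.0 kcal/mol, allowing 1.4 kcal/mol (how far that span reaches from its median); it is the shift's spread that the margin measures: how near either level comes to the true value is another matter. This step by the rule: -8.7 kcal/mol plus 8.0 kcal/mol comes to -0.7 kcal/mol, where B3LYP-D3(BJ)/def2-SVP gives -1.4 kcal/mol, 0.7 kcal/mol away, inside the margin.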